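`C[S@:9](=[O:2])[S:4][CH:3](c1ccco1)c1ccco1`

Two furan rings and one hydrogen sit on C3, a methyl group and a doubly bonded oxygen sit on S9, and S4 stands between C3 and S9 with nothing else on it, in the step as drawn: `C[S@:9](=[O:2])[S:4][CH:3](c1ccco1)c1ccco1>>C[S:9][OH:2].c1coc([C:3](c2ccco2)=[S:4])c1`. As drawn, from left to right, this step is a syn elimination of a thiosulfinate over five centres, giving a thiocarbonyl compound and a sulfenic acid.

The reactant, `C[S@:9](=[O:2])[S:4][CH:3](c1ccco1)c1ccco1`, is the thiosulfinate. S9 is drawn with a defined configuration, and its three bonded partners are the methyl carbon, O2 and S4. Each furan ring is joined to C3 through the ring carbon next to the ring oxygen, which puts each ring oxygen two bonds from C3. Neither furan ring carries a substituent, and H3 is the one hydrogen on C3. Reading along the reactant from O2, the atoms S9, S4, C3 and H3 make an open chain, with O2 and H3 at its two ends.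

The product side has two separate molecules. The sulfenic acid `C[S:9][OH:2]` has the methyl group on S9, S9 joined to O2, and O2 carrying the former H3. The thiocarbonyl compound `[S:4]=[C:3](c1ccco1)c1ccco1` has C3 at its centre, with both furan rings on it and S4 doubly bonded to it.

H3-O2 is the new bond. H3 passes from C3 to O2, and H3-C3 breaks. S4-S9 breaks as well, and that cut separates the two product molecules. C3-S4 rises to a double bond. S9-O2 drops to a single bond.

By reaction energy is meant the difference between the separate, relaxed molecules of the two sides; both levels are run on one set of geometries, from B3LYP-D3(BJ)/def2-SVP; the energies are electronic, in the gas phase. From B3LYP-D3(BJ)/def2-SVP to ωB97M-V/def2-TZVP this step's reaction energy goes from 3.2 kcal/mol to 13.3 kcal/mol; that is a shift of +10.1 kcal/mol. For this class (83 counted steps), the shift has its median at +4.9 kcal/mol; +2.8 kcal/mol to +6.3 kcal/mol holds eight of ten; this step is among those counted and lies over that span. With a further step of this class in hand, add 4.9 kcal/mol to the value at B3LYP-D3(BJ)/def2-SVP, and the result estimates that step's reaction energy at ωB97M-V/def2-TZVP, usually to within 2.1 kcal/mol (how far that span reaches from its median); that margin is on the change of level alone. On this step: 3.2 kcal/mol plus 4.9 kcal/mol gives 8.1 kcal/mol; the calculation at ωB97M-V/def2-TZVP has 13.3 kcal/mol; the difference, 5.2 kcal/mol, is outside the margin.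

How often such an estimate holds was counted on some computed cases of the class; for further cases it may hold less often.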